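State how high the barrier of the step `N#CC[N:1]=[N+:9]=[N-:6].COC(=O)C[C:7]#[CH:8]>>COC(=O)C[c:7]1[n:1](CC#N)[n:9][n:6][cH:8]1` is and what that figure depends on.

The azide nitrogen N1 carries a cyanomethyl group, with the cyano group one carbon away from N1. N9 is the central nitrogen of the azide, and N6 is its terminal nitrogen and bears no substituent. The alkyne carbon C7 carries a methylene joined to a methyl ester group, and C8 is the terminal carbon with its hydrogen. Two bonds form, N1-C7 and N6-C8. The product holds a five-membered ring of three nitrogens and two carbons. The step drawn here, read from left to right, is a 1,3-dipolar cycloaddition of an azide to an alkyne.

The forecaster reasoned that a saturated carbon would insulate the ester from the triple bond. It reasoned that the cyano group would lower the azide orbitals only somewhat. The forecaster judged that neither partner was activated. Both linear partners would have to bend toward a cyclic geometry, and the forecaster thought that this distortion would dominate the barrier. A contact between the cyanomethyl group and the methylene on C7 should push this orientation slightly above the other one. The forecaster expected a strongly exothermic step because two pi bonds would become two sigma bonds in a new ring.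

Now for the calculation. For all that follows, unless the sentence names something else, read every energy as electronic energy at ωB97M-V/def2-TZVP on geometries from B3LYP-D3(BJ)/def2-SVP in the gas phase and every barrier as measured from the separated molecules. The calculation puts this step at a 15.7 kcal/mol barrier at ωB97M-V/def2-TZVP//B3LYP-D3(BJ)/def2-SVP in the gas phase, in electronic energy, above the separated molecules. On the height of the saddle point: the blind forecast of 26.0 kcal/mol for the barrier in electronic energy above the separated molecules at ωB97M-V/def2-TZVP//B3LYP-D3(BJ)/def2-SVP in the gas phase came out 10.3 kcal/mol too high.

The separated molecules are one starting point for the count. The complex that the two partners form is another, and from it the step shows a 23.7 kcal/mol barrier at ωB97M-V/def2-TZVP//B3LYP-D3(BJ)/def2-SVP in the gas phase, in electronic energy, above the complex of the two partners. Counted from the complex of the two partners the barrier in electronic energy at B3LYP-D3(BJ)/def2-SVP in the gas phase is 10.5 kcal/mol higher than counted from the separated molecules. The depth of the complex is no sharp number here: in a double-zeta basis close partners borrow each other's basis functions, and that lowers both the complex and the transition state by a few kcal/mol against the separated molecules.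

The zero is one choice, and the level of theory is another. Now the structures stay fixed and only the level changes. One set of structures, the saddle point and the minima on both sides as optimised at B3LYP-D3(BJ)/def2-SVP, gives a barrier in electronic energy above the separated molecules in the gas phase of 8.7 kcal/mol at B3LYP-D3(BJ)/def2-SVP, 14.6 kcal/mol at B3LYP/6-31G(d), 13.2 kcal/mol at M06-2X/6-31G(d), 17.9 kcal/mol at ωB97X-D/def2-TZVP and 15.7 kcal/mol at ωB97M-V/def2-TZVP. Set against the level of the geometries, going from B3LYP-D3(BJ)/def2-SVP to B3LYP/6-31G(d)//B3LYP-D3(BJ)/def2-SVP, in electronic energy in the gas phase, raises the barrier, counted from the separated molecules, by 5.9 kcal/mol. In the same way, going from B3LYP-D3(BJ)/def2-SVP to M06-2X/6-31G(d)//B3LYP-D3(BJ)/def2-SVP, in electronic energy in the gas phase, raises the barrier, counted from the separated molecules, by 4.5 kcal/mol. Finally, going from B3LYP-D3(BJ)/def2-SVP to ωB97X-D/def2-TZVP//B3LYP-D3(BJ)/def2-SVP, in electronic energy in the gas phase, raises the barrier, counted from the separated molecules, by 9.2 kcal/mol.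

What remains is where the step leads. The path delivers a -70.2 kcal/mol reaction energy at ωB97M-V/def2-TZVP//B3LYP-D3(BJ)/def2-SVP in the gas phase, in electronic energy, between the minima at the two ends of the path. The same path shows a -69.2 kcal/mol reaction energy at B3LYP-D3(BJ)/def2-SVP in the gas phase, in electronic energy, between the minima at the two ends of the path. The two sides show a -78.2 kcal/mol reaction energy at ωB97M-V/def2-TZVP//B3LYP-D3(BJ)/def2-SVP in the gas phase, in electronic energy, between the separate, relaxed molecules of the two sides. The blind forecast of -61.0 kcal/mol for the reaction energy in electronic energy between the separate, relaxed molecules of the two sides at ωB97M-V/def2-TZVP//B3LYP-D3(BJ)/def2-SVP in the gas phase came out 17.2 kcal/mol too high.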